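The starting molecule is an ylide whose positively charged nitrogen carries three groups: a cyano group, an anionic methylene carbon, and an ethylidene carbon joined to it by a double bond. The product is a neutral imine with a cyanomethyl group on nitrogen. The labelled reaction is `C/[CH:1]=[N+:9](\[C:5]#N)[CH2-:4]>>C/[CH:1]=[N:9]/[CH2:4][C:5]#N`. In it the cyano carbon passes from nitrogen to the methylene carbon: C4-C5 forms and N9-C5 breaks.

Reactant end of the path, transition state, product end: in that order, the labelled atoms' IAO charges, at B3LYP-D3(BJ)/def2-SVP, in e: C4 -0.38, -0.28, -0.17; C5 0.23, 0.17, 0.10; N9 0.04, -0.04, -0.27; C1 -0.16, -0.01, 0.05. C1 is the imine carbon of the ethylidene group, bearing a hydrogen and the methyl group, and among the labelled atoms C1 has become more positive by 0.15 e on the way to the transition state, more than any other. In the drawing C1 is bonded to N9, which places it next to the N9-C5 bond and one atom further away from C4-C5.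

Bond by bond, the Wiberg order (IAO basis, at B3LYP-D3(BJ)/def2-SVP) at the reactant end of the path, the transition state, the product end: C4-C5 0.01, 0.49, 1.03; N9-C5 1.07, 0.91, 0.04; C1-N9 1.31, 1.50, 1.92. C4-C5 joins the methylene carbon to the carbon of the cyano group, N9-C5 is the link of that same carbon to the central nitrogen, and among the bonds that form or break the one furthest along at the transition state is C4-C5, which forms, at 47% of its change in bond order; the one least far along is N9-C5, which breaks, at 16%. Over the bonds that form or break (C4-C5 and N9-C5), and not over those that only change their order, the synchronicity at the transition state comes to 0.50; at 1 all of them would have gone through the same share of their change in bond order. In the mode that belongs to the single imaginary frequency of 564i cm-1 at the transition state, C4-C5 has the largest share of the stretching of the two forming and breaking bonds: 91%. For the migration of the cyano group from N9 to C4 the calculation gives a barrier of 24.5 kcal/mol in electronic energy above the minimum at the reactant end of the path at ωB97M-V/def2-TZVP//B3LYP-D3(BJ)/def2-SVP in the gas phase.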